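`C[C@@]1(C(F)(F)F)C[C@:3]2(C)[N:6]=[CH:2][C@H:7]1[N:5]=[N:1]2`

Which bonds change in this bicycle, and what stands on each side of the arrow?

Start with the groups on the drawing: C3 carries a methyl group, C7 carries one hydrogen and is joined to a ring carbon bearing both a methyl group and a trifluoromethyl group, and the reaction reads `C[C@@]1(C(F)(F)F)C[C@:3]2(C)[N:6]=[CH:2][C@H:7]1[N:5]=[N:1]2>>C[C@@]1(C(F)(F)F)C[C:3](C)=[N:6][CH:2]=[CH:7]1.[N:5]#[N:1]`. The step drawn here, read from left to right, is a retro-Diels-Alder loss of dinitrogen from the bicyclic adduct of an azine and an alkene.

The reactant, `C[C@@:3]12C[C@@](C)(C(F)(F)F)[C@@H:7]([CH:2]=[N:6]1)[N:5]=[N:1]2`, has C3 and C7 as its bridgeheads, and three bridges of two atoms each join them. One bridge is N1 and N5, doubly bonded to each other. The second is N6 and C2, also doubly bonded to each other, with one hydrogen on C2. The third runs from a methylene carbon on C3 to the substituted carbon on C7. Two bonds break: C3-N1 and N5-C7. N1-N5 rises to a triple bond. These two nitrogens make up one product, dinitrogen, `N#N`. C3-N6 rises to a double bond, C7-C2 rises to a double bond, and C2-N6 drops to a single bond. The other product, `C[C:3]1=[N:6][CH:2]=[CH:7][C@](C)(C(F)(F)F)C1`, is a six-membered ring of five carbons and one nitrogen, N6, with a double bond between C3 and that nitrogen and another between C2 and C7. C3, C7 and the carbon with the trifluoromethyl group are stereocentres in the drawn reactant; in the drawn ring product the trifluoromethyl-bearing carbon is the one stereocentre.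

By reaction energy is meant the difference between the separate, relaxed molecules of the two sides; both levels are run on one set of geometries, from B3LYP-D3(BJ)/def2-SVP; electronic energies in the gas phase are used throughout. At B3LYP/def2-SVP this step's reaction energy is -39.7 kcal/mol; at B3LYP-D3(BJ)/def2-SVP it is -33.9 kcal/mol: the reaction energy shifts by +5.8 kcal/mol. In this class, with 538 steps counted, the median shift is +5.4 kcal/mol, with eight of ten between +4.8 kcal/mol and +5.9 kcal/mol; this step is among those counted and lies inside that span. For a further step in this class, add 5.4 kcal/mol to the value at B3LYP/def2-SVP, and the result estimates its reaction energy at B3LYP-D3(BJ)/def2-SVP, with a margin of 0.6 kcal/mol, as far as that span reaches from the median; the margin tells how well the one level can stand in for the other in this class, not how accurate either is. This step by the rule: -39.7 kcal/mol plus 5.4 kcal/mol comes to -34.3 kcal/mol; the value computed at B3LYP-D3(BJ)/def2-SVP is -33.9 kcal/mol; the difference, 0.4 kcal/mol, is inside the margin.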